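Notes to self on `O=[CH:9][C@@H:2]1OC[CH2:4]1>>O=[CH:9][CH:4]1CO[CH2:2]1`. What the drawing shows: the reactant `O=[CH:9][C@H:2]1[CH2:4]CO1` is a four-membered ring with one oxygen, and the formyl carbon C9 hangs on C2, the ring carbon next to that oxygen. C4 is the ring neighbour of C2 on the carbon side and carries H4. In the product `O=[CH:9][CH:4]1CO[CH2:2]1` the formyl group sits on C4 and the former H4 sits on C2. The ring itself and the carbonyl group are drawn the same on both sides.

Bond bookkeeping: C9-C2 breaks and C9-C4 forms. C4-H4 breaks and C2-H4 forms. The reacting atoms C2, C4, C9 and H4 make a ring of four atoms at the transition state.

What would one expect from the structures alone? The forecaster pictured both migrating groups bridging C2 and C4 in a single event. The forecaster reasoned that two sigma bonds would have to be weakened at once inside a four-atom array, and it reasoned that the ring oxygen should offer no real help. A barrier above that of ordinary pericyclic steps was therefore expected. The forecaster thought a bridging hydrogen is small and flexible, so H4 should sit roughly between its two carbons with C4-H4 stretched. The forecaster argued that carbon bridges only weakly, so C9-C4 should still be long with only a small part of its final bond order. The hydrogen shift was thus expected to be further along than the carbon shift.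

The energies at B97-D3/def2-mSVP are enthalpies in the gas phase, each side as the set optimised it: the energies and the saddle point come from the data set of Grambow, Pattanaik and Green, which checked that the motion of the imaginary mode fits the bonds that change and reports no path followed down from the saddle point. Ours, at B3LYP-D3(BJ)/def2-SVP on the set's geometries, are the bond orders (Wiberg, IAO basis), the IAO charges and any energy named at that level.

How long are the four bonds at the saddle point? The calculation gives 1.30 Å for C2-H4 and 1.59 Å for C9-C4 and 1.40 Å for C4-H4 and 1.57 Å for C9-C2 at the transition state. For reference, the same geometries give a C4-H4 distance of 1.09 Å in the reactant and a C9-C2 distance of 1.52 Å. On the breaking bond to hydrogen: the blind forecast of 1.35 Å for C4-H4 at the transition state is 0.05 Å shorter than the calculated value and counts as a hit. On the new carbon-carbon contact: the forecast of 2.10 Å for C9-C4 is 0.51 Å longer than the calculated value.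

How far has each bond come in bond order? On the formyl side, C9-C4 stands at 80% of its change in bond order, and C9-C2 stands at 17% of its change in bond order. On the hydrogen side, C4-H4 stands at 60% of its change in bond order, and C2-H4 stands at 51% of its change in bond order. On the two bonds at C4: the blind forecast that C4-H4 would be further along than C9-C4 at the transition state does not hold: C9-C4 is further along than C4-H4 at the transition state. Where the saddle point sits overall: on average the four forming and breaking bonds stand at 52% of their change in bond order at the transition state, and this is a central transition state. The vibrational analysis gives a single imaginary frequency of 1147i cm-1.

How high is the climb? The calculation gives a barrier of 91.8 kcal/mol above the reactant. On that height: the blind forecast of 72.0 kcal/mol for the barrier lies 19.8 kcal/mol under the calculated value. For the two positional isomers side by side, the calculation gives a reaction energy that comes to 0.9 kcal/mol. For the way back it gives a reverse barrier above the product that comes to 90.9 kcal/mol.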